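I read this the way I read any step on a route plan: what is joined to what, and what has to be joined next. At the reactant end there are two separate molecules on the page, and the reaction as drawn is `CC(=O)[N-:1]/[N+:8](C)=[N:5]/C.c1cc([C:9]#[CH:7])co1>>CC(=O)[N:1]1[N:8](C)[N:5](C)[C:9](c2ccoc2)=[CH:7]1`.

The step drawn here, read from left to right, is a 1,3-dipolar cycloaddition of an azimine to an alkyne.

On the left, `C/[N:5]=[N+:8](\C)[N-:1]C(C)=O` is an open chain of three nitrogens: N1, N8 and N5. N1 carries the acetyl group and the negative charge. N8 sits in the middle with a methyl group and the positive charge, and a double bond joins it to N5, which carries the other methyl group. The partner, `[CH:7]#[C:9]c1ccoc1`, is a furan ring bearing a terminal alkyne. C9 is the alkyne carbon joined to the furan ring, and C7 is the end carbon with the hydrogen on it.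

Two new bonds have to form, N5-C9 and N1-C7, and they close a five-membered ring of N1, N8, N5, C9 and C7. In the ring on the right, N5-N8 drops to a single bond, and C9-C7 is drawn double where it was drawn triple. N1 keeps its acetyl group, N8 and N5 keep their methyl groups, C9 carries the furan ring and C7 keeps its hydrogen. The drawing of the ring shows neither of the two formal charges.

Now the numbers, and what they stand on: barriers are counted from the complex of the two partners; unless something else is named they are given in electronic energy, in the gas phase, at B3LYP-D3(BJ)/def2-SVP. By bond order is meant the Wiberg bond order in the IAO basis.

How high is the hill on the way to this ring? The climb in the calculation comes out as a barrier in electronic energy above the complex of the two partners at B3LYP-D3(BJ)/def2-SVP in the gas phase that comes to 18.7 kcal/mol. Right beside it stands a barrier in electronic energy above the complex of the two partners at ωB97M-V/def2-TZVP//B3LYP-D3(BJ)/def2-SVP in the gas phase that comes to 21.3 kcal/mol.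

Where on the path does the transition state lie? The transition state comes at 43% of the stretch of the path in which the bonds change. Judged by how far the bond changes have come, the transition state is early, and the path has a single stage.

Look there at the two pairs of atoms that are joining, N5 with C9 and N1 with C7: at 43% of the stretch of the path in which the bonds change the electronic energy at B3LYP-D3(BJ)/def2-SVP in the gas phase is 18.7 kcal/mol above the complex of the two partners, with N5-C9 at 2.24 Å (bond order 0.29), N1-C7 at 2.08 Å (0.36).

How do N5-C9 and N1-C7 look near the close of that stretch? At 99% of that stretch the energy is -26.6 kcal/mol, with N5-C9 at 1.52 Å (bond order 1.01), N1-C7 at 1.50 Å (0.97). At 99% of that stretch the path is not yet at its end: the energy there lies 26.9 kcal/mol above the minimum at the product end of the path. For the whole step, the calculation finds a reaction energy of -53.5 kcal/mol in electronic energy between the minima at the two ends of the path at B3LYP-D3(BJ)/def2-SVP in the gas phase.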